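Student: When somebody quotes the barrier for this ring closure, which number do they mean?

Start with the drawn structures. One molecule is `[O:4]=[CH2:9]`, a carbonyl group whose carbon C9 bears only hydrogens. The other is `C[Se:7]/[CH:8]=[O+:2]\[O-:5]`: C8 carries a methylseleno group through Se7 and is double-bonded to O2, which has a formal positive charge, while the end oxygen O5 has a formal negative charge. In the product `C[Se:7][C@@H:8]1[O:4][CH2:9][O:5][O:2]1` two new bonds appear, C8-O4 forms and O5-C9 forms. C8-O2 drops to a single bond, and O4-C9 drops to a single bond. The product ring holds three oxygens and two carbons.

From the structures alone, the forecaster reasoned that the polarities of the two molecules pair up at both new bonds. It reasoned that the selenium lone pair would stabilise the dipole, so the barrier should lie above that of an unsubstituted dipole. The forecaster thought that the unhindered carbonyl partner would still keep the climb small. For the reaction energy, it expected a strong release from trading a high-energy dipole and a carbonyl double bond for two single bonds in a relaxed ring, and it expected the selenium stabilisation to trim that release somewhat.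

Now an energy needs its convention: unless something else is named, an energy here is an electronic energy at ωB97M-V/def2-TZVP on geometries from B3LYP-D3(BJ)/def2-SVP in the gas phase, and a barrier is counted from the separated molecules. For this saddle point the calculation gives a barrier of -2.9 kcal/mol in electronic energy above the separated molecules at ωB97M-V/def2-TZVP//B3LYP-D3(BJ)/def2-SVP in the gas phase. On the height of the step, the blind forecast of 6.0 kcal/mol for the barrier in electronic energy above the separated molecules at ωB97M-V/def2-TZVP//B3LYP-D3(BJ)/def2-SVP in the gas phase was 8.9 kcal/mol too high. The product side comes out with a -48.4 kcal/mol reaction energy in electronic energy between the separate, relaxed molecules of the two sides at ωB97M-V/def2-TZVP//B3LYP-D3(BJ)/def2-SVP in the gas phase. The blind forecast of -45.0 kcal/mol for the reaction energy in electronic energy between the separate, relaxed molecules of the two sides at ωB97M-V/def2-TZVP//B3LYP-D3(BJ)/def2-SVP in the gas phase was 3.4 kcal/mol too high.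

That answers your question for one convention only. Keep the geometries and change the level: on the geometries optimised at B3LYP-D3(BJ)/def2-SVP, the saddle point's and those of the minima on both sides, the barrier in electronic energy above the separated molecules in the gas phase comes to -4.8 kcal/mol at B3LYP-D3(BJ)/def2-SVP, -1.6 kcal/mol at B3LYP-D3(BJ)/def2-TZVP, -3.1 kcal/mol at PBE0-D3(BJ)/def2-TZVP, 0.5 kcal/mol at ωB97X-D/def2-TZVP and -2.9 kcal/mol at ωB97M-V/def2-TZVP. Each can also be set against the geometry's own level. With the same functional, in electronic energy in the gas phase, the change from B3LYP-D3(BJ)/def2-SVP to B3LYP-D3(BJ)/def2-TZVP//B3LYP-D3(BJ)/def2-SVP raises the barrier, counted from the separated molecules, by 3.2 kcal/mol. For the next functional, in electronic energy in the gas phase, the change from B3LYP-D3(BJ)/def2-SVP to PBE0-D3(BJ)/def2-TZVP//B3LYP-D3(BJ)/def2-SVP raises the barrier, counted from the separated molecules, by 1.7 kcal/mol. Finally, in electronic energy in the gas phase, the change from B3LYP-D3(BJ)/def2-SVP to ωB97X-D/def2-TZVP//B3LYP-D3(BJ)/def2-SVP raises the barrier, counted from the separated molecules, by 5.3 kcal/mol.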